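Student: What happens to the atoms in this step, and how high is its barrier?

Tutor: Let us read the groups off the drawing: `Br[c:4]1[cH:2][cH:1]o[cH:7]1.CC(=O)/[CH:9]=[CH:5]/Cl>>CC(=O)[C@@H:9]1[C@H:7]2O[C@H:1]([CH:2]=[C:4]2Br)[C@H:5]1Cl`. The step drawn here, read from left to right, is a Diels-Alder reaction. The first molecule is a furan ring with bromine on C4. C4 is bonded to C7, and C7 and C1 are the two ring carbons attached to the ring oxygen. C2 carries a hydrogen and lies between C1 and C4. The second molecule is a chloroenone: the acetyl group sits on C9 and chlorine sits on C5, the two carbons of the double bond C5-C9, and these two groups are trans as drawn. The furan is the diene, with C1 and C7 as its ends, and C5-C9 is the dienophile's double bond. The new bond C1-C5 forms, and the new bond C7-C9 forms. C5-C9 drops to a single bond, as do C1-C2 and C4-C7, while C2-C4 rises to a double bond. At the transition state the reacting atoms form a ring of six atoms, endo with acetyl as the reference group. The product is a bicycle with the oxygen as a bridge between C1 and C7. Its new double bond carries bromine at C4, and C5 and C9 are now neighbouring ring carbons bearing chlorine and acetyl.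

In this class two molecules meet at the saddle point; level, geometries and harmonic frequencies: B3LYP-D3(BJ)/def2-SVP; ideal gases, 298.15 K, 1 atm each; barriers count from the separated molecules. From electronic to Gibbs free energy a barrier adds three changes: zero-point energy, thermal enthalpy, and entropy times minus the temperature. For this step the calculation gives 14.5 kcal/mol in electronic energy and 29.0 kcal/mol in free energy: its correction is +14.5 kcal/mol. At the saddle point the two partners travel and tumble as one body; the free motion that is lost shows in the entropy term, +14.0 kcal/mol by itself. +15.0 kcal/mol is the median correction over 3,917 of the class's steps, and +14.2 kcal/mol to +15.8 kcal/mol holds four in five of them; the step told here lies inside that range. The rule to carry over: electronic barrier plus 15.0 kcal/mol gives the barrier in free energy, within 0.8 kcal/mol for at least four in five counted steps. Here: 14.5 kcal/mol plus 15.0 kcal/mol makes 29.5 kcal/mol, against 29.0 kcal/mol computed: 0.5 kcal/mol apart, inside the margin.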